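How high does the barrier come out for this step, `n1(CC(=O)O[C@@H]2C[C@]([C@@H:9]([O:2][C:8](C)=[O:4])[C@@H:7]([C@]34[C@H]([C@]2([C@@H](CC3)C)C)C(CC4)=O)C)(C=C)C)ccnn1>>[C@@H]12[C@]3(/[C:7](=[CH:9]\[C@](C[C@@H](OC(Cn4nncc4)=O)[C@]1(C)[C@@H](CC3)C)(C)C=C)C)CCC2=O.[OH:4][C:8](=[O:2])C`?

As drawn, the step is a loss of acetic acid from an acetate.

Reading the drawing: C9 carries the acetate through O2, plus one hydrogen, and its other ring neighbour bears a methyl and a vinyl group. C7 is the next ring carbon, with a methyl group and H7. C8 is the acetate's carbonyl carbon and O4 its carbonyl oxygen. The second ester group, with its triazole ring, and the ketone carry no labels. Two bonds break, C9-O2 and C7-H7, and one forms, O4-H7. So H7 lands on the oxygen drawn as the carbonyl oxygen, while O2 leaves C9. C7-C9 becomes a double bond. O2-C8 turns into a double bond, and C8-O4 falls to a single bond.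

Open points: how long are C9-O2, C7-H7 and O4-H7 in the transition structure? What bond orders do they show there, and what do C7-C9 and the two bonds at C8 show?

For scale, the computation returns C9-O2 at 1.45 Å at the path's reactant end and C7-H7 measuring 1.09 Å in the path's first minimum. Acetic acid has O4-H7 of length 0.97 Å at the path's product end. The optimised structure shows lengths of 1.41 Å for O4-H7 and 2.11 Å for C9-O2 and 1.26 Å for C7-H7 at the transition state.

A note for later: Wiberg bond orders are those of GFN2-xTB. Around H7 there is a C7-H7 bond order of 0.49 at the saddle beside an O4-H7 bond order of 0.29. At C9 we have a C9-O2 bond order of 0.26, and between C7 and C9 sits a C7-C9 bond order of 1.35. The two bonds at C8 show a C8-O4 bond order of 1.42 and an O2-C8 bond order of 1.47.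

Now the energies.

The source of both energies and geometries is OrbMol v2 (a neural network potential). The potential was trained to match ωB97M-V/def2-TZVPD. A small network taught on related steps at the potential's target DFT level corrected each electronic energy.

For this step, the zero is the starting minimum, with gas-phase electronic energy.

Back to the opening question: this step carries a 42.2 kcal/mol barrier. And the balance between the two sides? The step has an energy of reaction of -1.9 kcal/mol, between the two end minima, with the products still together as one complex. One starting conformer lies behind the barrier. Zero-point energy is not part of the electronic energies, and a hydrogen moves in this step.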